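Student: When methyl nitroso and carbamic acid join into one molecule, what does the saddle point look like and how high does it lie?

Let us take it in the way somebody would who has only the drawings. The reaction is `C[N:3]=[O:7].N[C:9](=O)[OH:5]>>C[N:3]([O:7][C:9](N)=O)[OH:5]`. A forecaster who saw just these structures and the list of changing bonds made a forecast, and its reasoning comes before the calculation.

The forecaster pictured the step as an exchange among four atoms that close a small ring at the saddle point. It reasoned that O7 would act as the attacking atom toward C9, and that O5 would be handed to N3 as the leaving group. The forecaster thought that the amino group on C9 should make that carbon a weaker target for attack. It reasoned that a hydroxyl group should leave poorly when no proton moves with it. The forecaster held that the methyl group on N3 would help the exchange hardly at all. It argued that a ring of four reacting atoms should suffer from poor orbital overlap, so the barrier was expected to be high. The forecaster judged that the two sides should differ little in energy, so it expected a transition state in the middle between them. The forecaster thought that the contact of O7 with C9 should be the tighter of the two new contacts, and that the contact of O5 with N3 should still be the wider one.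

Now what the drawings themselves say. In the reactants, `C[N:3]=[O:7]` holds a double bond between nitrogen and oxygen, and `N[C:9](=O)[OH:5]` carries a hydroxyl group on its carbonyl carbon. In the product, `C[N:3]([O:7][C:9](N)=O)[OH:5]`, that hydroxyl group stands on nitrogen. N3-O5 forms, C9-O7 forms, and C9-O5 breaks. N3-O7 drops to a single bond. The four atoms N3, O7, C9 and O5 make up the ring of the transition state.

For the geometry of that ring the calculation gives 1.79 Å for N3-O5 and 1.85 Å for C9-O7 and 1.89 Å for C9-O5 at the transition state. The forecast that C9-O7 would be the tighter of the two new contacts does not hold. On the two bonds at carbon: C9-O5 at the transition state, 1.89 Å, is longer than C9-O7, 1.85 Å.

Lengths alone do not tell how much bonding is present, and for that we need a convention: by bond order is meant the Wiberg bond order in the IAO basis, by charge the IAO charge, at B3LYP-D3(BJ)/def2-SVP on the data set's geometries. At the two new contacts, the bond order of N3-O5 at the transition state, 0.58, is larger than that of C9-O7, 0.39. The calculation also gives a C9-O5 bond order of 0.38 at the transition state and an N3-O7 bond order of 1.31. On how far each has come: N3-O5 has made 56% of its change in bond order, and C9-O7 has made 38% of its change in bond order. For the breaking bond, C9-O5 has made 63% of its change in bond order. For the ring as a whole, on average the three forming and breaking bonds stand at 52% of their change in bond order, and the calculation gives a synchronicity of 0.86 at the transition state.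

The charges tell how the electrons are spread over the ring. The calculation gives a charge of 0.60 e on C9 at the transition state and a charge of -0.52 e on O5. On the nitroso side it gives a charge of 0.11 e on N3 and a charge of -0.40 e on O7.

That leaves your second question, the height. A word on the convention: unless something else is named, an energy here is an electronic energy at B3LYP-D3/TZVP in the gas phase, and a barrier is counted from the separate reactants, each as the data set optimised it on its own. The energies are the RGD1 data set's own, at B3LYP-D3/TZVP; the set assigned the saddle point to this reaction with a trained classifier and reports no path followed from it at a DFT level; bond orders and charges are ours, at B3LYP-D3(BJ)/def2-SVP on the data set's geometries. For the forward direction the calculation gives a barrier of 52.6 kcal/mol in electronic energy at B3LYP-D3/TZVP in the gas phase (above the separate reactants, each as the data set optimised it on its own). Between the two sides it gives a reaction energy of -0.4 kcal/mol in electronic energy at B3LYP-D3/TZVP in the gas phase (between the molecules of the two sides, each as the data set optimised it on its own). For the way back it gives a reverse barrier of 53.0 kcal/mol in electronic energy at B3LYP-D3/TZVP in the gas phase (above the product as the data set optimised it on its own).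

Now the verdicts, item by item. On the height: the blind forecast of 44.0 kcal/mol for the barrier in electronic energy at B3LYP-D3/TZVP in the gas phase (above the separate reactants, each as the data set optimised it on its own) came out 8.6 kcal/mol too low. On where the saddle point stands between the two sides: the blind forecast that the transition state would be central holds: this is a central transition state. On the contact between nitrogen and the hydroxyl oxygen: the blind forecast of 2.05 Å for N3-O5 at the transition state came out 0.26 Å too long. On the contact between the nitroso oxygen and carbon: the forecast of 1.75 Å for C9-O7 came out 0.10 Å too short, which counts as a hit. A second calculation, at the more reliable ωB97M-V/def2-TZVP//B3LYP-D3(BJ)/def2-SVP and with each molecule at its lowest located minimum, gives this step a forward barrier of 65.0 kcal/mol.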